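Let me begin with what the forecaster could see, and what it could not: it saw the structures, the bonds that change, the level, the medium and the question, and it saw no number of the calculation. You stand in the same place for the moment, so look at the step as drawn: `COC/[CH:9]=[S+:1]/[O-:5].C[C:4]#[C:7]Br>>COC[C@H:9]1[S:1][O:5][C:4](C)=[C:7]1Br`.

As drawn, from left to right, this step is a 1,3-dipolar cycloaddition of a sulfine (a thiocarbonyl oxide) to an alkyne.

Partner A is `COC/[CH:9]=[S+:1]/[O-:5]`, which bears S1, O5 and C9, and partner B is `C[C:4]#[C:7]Br`, which bears C4 and C7.

What can you read off the drawing? In partner A, C9 carries the methoxymethyl group and is double-bonded to S1, and S1 bears O5. In partner B, C4 carries a methyl group, C7 carries the bromine, and a triple bond joins the two. Two bonds form, C9-C7 and O5-C4, and they close a ring of five atoms: C9, S1, O5, C4 and C7. C9-S1 drops to a single bond, and C7-C4 drops to a double bond.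

What did the forecaster make of this? The forecaster judged partner A a rather weak dipole. It judged partner B a poor partner, with a stiff pi system. The forecaster reasoned from these two judgments to a barrier in enthalpy above the separated molecules.

Where should the new bonds stand at the saddle point? The forecaster reasoned that the bromine would make C7 the more electrophilic end of the alkyne, and that C9 would reach toward it ahead of O5 reaching C4. The methyl group on C4 should hinder the approach of O5 as well. The forecaster expected C9-C7 to be the shorter of the two forming bonds. And the look of the transition state? The forecaster concluded that it would be central, with the forming bonds still stretched and a geometry like neither end of the path.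

Now to the calculation, and to the energies. Energies are given in enthalpy at ωB97M-V/def2-TZVP//B3LYP-D3(BJ)/def2-SVP in the gas phase, unless something else is named, and a barrier is counted from the separated molecules.

Between the two ends of the step, the calculation has a reaction energy in enthalpy between the separate, relaxed molecules of the two sides at ωB97M-V/def2-TZVP//B3LYP-D3(BJ)/def2-SVP in the gas phase that comes to -57.5 kcal/mol.

How high is the climb on the way there? Computed for this step is a 19.7 kcal/mol barrier in enthalpy above the separated molecules at ωB97M-V/def2-TZVP//B3LYP-D3(BJ)/def2-SVP in the gas phase.

The blind forecast of 19.0 kcal/mol for the barrier in enthalpy above the separated molecules at ωB97M-V/def2-TZVP//B3LYP-D3(BJ)/def2-SVP in the gas phase came out 0.7 kcal/mol too low, which counts as a hit.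

Next, the geometry of the saddle point. How far apart are the carbons that are to bond? The optimised structure has C9-C7 at 2.29 Å at the transition state.

The forecast of 2.20 Å for C9-C7 came out 0.09 Å too short, which counts as a hit.

And the oxygen and its carbon? Here you find O5-C4 at 2.21 Å.

The forecast of 2.35 Å for O5-C4 came out 0.14 Å too long, which counts as a hit. But the guess that C9-C7 would be the shorter of the two forming bonds does not hold: O5-C4 is the shorter.

For scale, set beside these C9-C7 at 1.51 Å at the product end of the path and O5-C4 at 1.36 Å.

Which pair of frontier orbitals lies closest? The gap from the HOMO of partner B to the LUMO of partner A at B3LYP-D3(BJ)/def2-SVP, 4.8 eV, is smaller than the gap from the HOMO of partner A to the LUMO of partner B at B3LYP-D3(BJ)/def2-SVP, 7.1 eV.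

How far have the bonds come? By bond order is meant the Wiberg bond order in the IAO basis, by charge the IAO charge, at B3LYP-D3(BJ)/def2-SVP.

Along the path the bonds change in one stage.

How much charge has passed between the molecules at the saddle point? The calculation assigns a net charge of 0.00 e on partner A at the transition state and a net charge of 0.00 e on partner B at the transition state.

Of the bonds present from the start, the structure has C9-S1 with a bond order of 1.37 at the transition state, C7-C4 with a bond order of 2.43 and S1-O5 with a bond order of 1.16.

For the new bonds, the bond order of C9-C7 at the transition state, 0.30, and that of O5-C4, 0.26, are about the same.

Measured against the whole path, C9-C7 stands at 30% of its change in bond order at the transition state, and O5-C4 stands at 24% of its change in bond order.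

On average the two forming bonds stand at 27% of their change in bond order, and the structure has a synchronicity of 0.88 at the transition state.

As to the look of the saddle point, the blind forecast that the transition state would be central does not hold: the saddle point is early.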